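On seeing `C[C:7]1=[C:3](N)[C:8](=O)[CH:2](C)O1` and `C[CH:2]1O[C:7]1(C)[C:3](N)=[C:8]=O`, the forecaster thought of a shift of a saturated ring carbon from one neighbour to another. The drawn structures set the frame. In the reactant a ring of five atoms holds the ring oxygen, C2, C8, C3 and C7; C2 carries a methyl group, C8 is the carbonyl carbon, C3 bears the amino group, and C7 bears a methyl group and is joined to the ring oxygen. C2-C7 forms and C2-C8 breaks. In the product C2, C7 and the ring oxygen make a ring of three atoms, and C7 carries a side chain in which C3 is doubly bonded to C8 and C8 is still doubly bonded to its oxygen. C8-C3 rises to a double bond, and C7-C3 drops to a single bond.

The forecaster reasoned that the reactant would be stabilised by conjugation of the amino group and the ring oxygen with the carbonyl group through the double bond, but it was mistaken about the amino group, which on C3 is cross-conjugated; only the ring oxygen donates into the carbonyl group in this way. It reasoned that the product would give up this conjugation, and that the small ring and the cumulated double bonds would both cost energy. The step was therefore expected to be strongly endothermic. For the barrier the forecaster thought about the reverse direction, in which the small ring would open as C2 attacks C8. It reasoned that this reverse step should be easy, since the carbon under attack should be electrophilic. The forward barrier was then guessed as the reaction energy plus this reverse barrier. The forecaster argued that a step so endothermic should have a transition state that resembles the product. It pictured the migrating carbon bridging C7 and C8 in a compact arrangement, and it expected the forming bond to be the shorter of the two.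

The geometry comes before the energies. At the saddle point the reacting atoms C2, C7, C3 and C8 form a ring of four atoms, and the vibrational analysis there yields a single imaginary frequency of 574i cm-1. The bond that closes the small ring ends at a C2-C7 distance of 1.48 Å at the product end of the path, and the optimised saddle point has a C2-C7 distance of 1.83 Å at the transition state. The forecast of 1.95 Å for C2-C7 came out 0.12 Å too long, which counts as a hit. The bond to the carbonyl carbon starts from a C2-C8 distance of 1.53 Å at the reactant end of the path, and the saddle point shows a C2-C8 distance of 2.23 Å at the transition state. For this second distance, the forecast of 2.15 Å for C2-C8 came out 0.08 Å too short, which counts as a hit.

How much of the bonding has changed at that geometry is a matter of bond orders, and here charges are IAO charges and bond orders are Wiberg bond orders in the IAO basis, at B3LYP-D3(BJ)/def2-SVP. In the calculation, C2-C7 has covered 53% of the way to its product bond order at the transition state, and C2-C8 has covered 72% of the way to its product bond order. The two bonds of the side chain stand at a bond order of 1.45 for C8-C3 and a bond order of 1.11 for C7-C3. On average the two forming and breaking bonds stand at 62% of their change in bond order. Along the path the bonds change in one stage. As to where the saddle point lies between the two ends, the blind forecast that the transition state would be late holds: this is a late transition state.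

The height of the path remains, and a convention is needed for it: unless something else is named, an energy here is an electronic energy at ωB97M-V/def2-TZVP on geometries from B3LYP-D3(BJ)/def2-SVP in the gas phase, and a barrier is counted from the minimum at the reactant end of the path. Between the two minima the calculation finds a reaction energy of 43.4 kcal/mol in electronic energy between the minima at the two ends of the path at ωB97M-V/def2-TZVP//B3LYP-D3(BJ)/def2-SVP in the gas phase. A second functional on the same geometries yields a barrier of 81.5 kcal/mol in electronic energy above the minimum at the reactant end of the path at M06-2X/def2-TZVP//B3LYP-D3(BJ)/def2-SVP in the gas phase. The climb from the furanone to the saddle point comes out as a barrier of 82.5 kcal/mol in electronic energy above the minimum at the reactant end of the path at ωB97M-V/def2-TZVP//B3LYP-D3(BJ)/def2-SVP in the gas phase. The blind forecast of 52.0 kcal/mol for the barrier in electronic energy above the minimum at the reactant end of the path at ωB97M-V/def2-TZVP//B3LYP-D3(BJ)/def2-SVP in the gas phase came out 30.5 kcal/mol too low.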